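Among fragmentations that pass through small rings, this case is best approached from its drawn structures. The reactant `[H]/N=[C:2](C)\[C:8](O)=[C:4](\C)[OH:7]` carries an imine carbon, C2, which bears a methyl group and the nitrogen with its hydrogen. C2 is bonded to C8, an alkene carbon with a hydroxyl group of its own. C8 is doubly bonded to C4, and C4 holds a methyl group and the hydroxyl oxygen O7. The two products are `C[C:4]#[C:8]O` and `[H]/N=[C:2](/C)[OH:7]`. Reading one side against the other gives the changes. C8-C2 breaks, which separates the imine carbon from the alkene. C4-O7 breaks, and C2-O7 forms, so the hydroxyl group leaves C4 and ends on C2 while keeping its hydrogen. The bond C8-C4, drawn double in the reactant, is drawn triple in the hydroxyalkyne. At the saddle point the reacting atoms C2, C8, C4 and O7 form a ring of four atoms.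

Two bonds break and one bond forms within this ring, and the structures alone say nothing about the price. How high is the barrier, and how far does its value depend on the level at which it is evaluated? What does the reaction energy come to? A convention is needed before any value is quoted: the level is B3LYP-D3(BJ)/def2-SVP in the gas phase and the energies are given in electronic energy, unless something else is named; a barrier is counted from the minimum at the reactant end of the path. All geometries, the saddle point and the minima on both sides, were optimised at that level, and every other level enters as a single point on them.

At the geometry's own level the calculation finds an 88.7 kcal/mol barrier in electronic energy above the minimum at the reactant end of the path at B3LYP-D3(BJ)/def2-SVP in the gas phase. The two end minima are separated by a 23.6 kcal/mol reaction energy in electronic energy between the minima at the two ends of the path at B3LYP-D3(BJ)/def2-SVP in the gas phase.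

The nearest relative by name omits the dispersion term and yields an 89.0 kcal/mol barrier in electronic energy above the minimum at the reactant end of the path at B3LYP/def2-SVP//B3LYP-D3(BJ)/def2-SVP in the gas phase. On the role of that term, at B3LYP-D3(BJ)/def2-SVP, in electronic energy, the D3(BJ) dispersion term moves the barrier, counted from the minimum at the reactant end of the path, by 0.3 kcal/mol, which counts as about the same. The accompanying value for the overall change is a 21.2 kcal/mol reaction energy in electronic energy between the minima at the two ends of the path at B3LYP/def2-SVP//B3LYP-D3(BJ)/def2-SVP in the gas phase.

Next in line is a level with a different functional and a different basis set, for which the computed result is a 93.8 kcal/mol barrier in electronic energy above the minimum at the reactant end of the path at M06-2X/def2-TZVP//B3LYP-D3(BJ)/def2-SVP in the gas phase. As to the shift, set against B3LYP-D3(BJ)/def2-SVP, M06-2X/def2-TZVP//B3LYP-D3(BJ)/def2-SVP raises the barrier, counted from the minimum at the reactant end of the path, by 5.1 kcal/mol, both in electronic energy in the gas phase. For the products this level gives a 22.3 kcal/mol reaction energy in electronic energy between the minima at the two ends of the path at M06-2X/def2-TZVP//B3LYP-D3(BJ)/def2-SVP in the gas phase.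

The remaining level returns a 90.1 kcal/mol barrier in electronic energy above the minimum at the reactant end of the path at ωB97M-V/def2-TZVP//B3LYP-D3(BJ)/def2-SVP in the gas phase, alongside a 24.3 kcal/mol reaction energy in electronic energy between the minima at the two ends of the path at ωB97M-V/def2-TZVP//B3LYP-D3(BJ)/def2-SVP in the gas phase. For the barrier, set against B3LYP-D3(BJ)/def2-SVP, ωB97M-V/def2-TZVP//B3LYP-D3(BJ)/def2-SVP raises the barrier, counted from the minimum at the reactant end of the path, by 1.4 kcal/mol, both in electronic energy in the gas phase.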